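Notes to self on this one. The forecaster saw the structures, the list of bonds that change, the level and the medium, and it saw no number from the calculation. Everything it had to go on starts from this drawing: `C[C@@H:3]1[CH:2]=[C:4](c2ccoc2)[CH2:1][C:9](=O)[O:5]1>>C/[CH:3]=[CH:2]/[C:4](c1ccoc1)=[CH2:1].O=[C:9]=[O:5]`. As drawn, from left to right, this step is a retro-hetero-Diels-Alder loss of carbon dioxide from a 3,6-dihydro-2-pyranone to a diene.

Reading the left side first: the ring has six atoms, O5, C9, C1, C4, C2 and C3. C3 carries a methyl group. C4 carries the furan ring and has its double bond to C2. C1 is a methylene, and C9 is the ester carbonyl carbon, joined to O5 and to its own carbonyl oxygen. On the right side the four carbons C1, C4, C2 and C3 make up the diene, while C9 leaves with both its oxygens as carbon dioxide. C1-C9 and C3-O5 break. C1-C4 and C2-C3 rise to double bonds, C4-C2 drops to a single bond, and O5-C9 rises to a double bond.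

The forecaster pictured one cyclic movement of six electrons around the ring. The forecaster reasoned that the two breaking bonds were not equivalent. Stretching C3-O5 should put partial positive charge on C3, and the allylic position and the methyl group should stabilise it. The oxygen end should become carboxylate-like. The forecaster judged that C1-C9 would leave negative character on a methylene carbon next to a double bond, which it thought a less comfortable arrangement. The forecaster concluded that C3-O5 should stretch further than C1-C9 in the transition state, and it thought each bond worth a length of its own.

For the barrier the forecaster reasoned that both ring single bonds must be largely broken before carbon dioxide and the conjugated diene pay anything back. The forecaster judged its barrier figure from that argument. The forecaster assumed an overall energy change close to even, and it reasoned that the transition state should then sit about midway along the path.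

Now the calculation, one bond at a time. The carbon-oxygen bond comes with C3-O5 measuring 1.44 Å at the reactant end of the path, and next C3-O5 measuring 2.27 Å at the transition state. The forecast of 2.20 Å for C3-O5 came out 0.07 Å too short, which counts as a hit. For the carbon-carbon bond the optimised geometries have C1-C9 measuring 1.52 Å at the reactant end of the path, and next C1-C9 measuring 1.69 Å at the transition state. The forecast of 2.10 Å for C1-C9 came out 0.41 Å too long.

On to energies. Unless something else is named, an energy here is an electronic energy at ωB97M-V/def2-TZVP on geometries from B3LYP-D3(BJ)/def2-SVP in the gas phase, and a barrier is counted from the minimum at the reactant end of the path. This step comes with a 38.1 kcal/mol barrier in electronic energy above the minimum at the reactant end of the path at ωB97M-V/def2-TZVP//B3LYP-D3(BJ)/def2-SVP in the gas phase. The blind forecast of 39.0 kcal/mol for the barrier in electronic energy above the minimum at the reactant end of the path at ωB97M-V/def2-TZVP//B3LYP-D3(BJ)/def2-SVP in the gas phase came out 0.9 kcal/mol too high, which counts as a hit.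

The reaction coordinate carries a single imaginary frequency of 295i cm-1. C3-O5 makes up 64% of the stretching of the two breaking bonds in the imaginary mode, and C1-C9 makes up 36% of the stretching of the two breaking bonds in the imaginary mode.

Next, the bonding picture at the pass. Charges are IAO charges and bond orders are Wiberg bond orders in the IAO basis, at B3LYP-D3(BJ)/def2-SVP. The two breaking bonds stand at a C1-C9 bond order of 0.70 at the transition state and a C3-O5 bond order of 0.23. The two future double bonds of the diene show a C1-C4 bond order of 1.19 and a C2-C3 bond order of 1.49. The link between those two has a C4-C2 bond order of 1.36, and the emerging carbon dioxide has an O5-C9 bond order of 1.48. C3-O5 has made 75% of its change in bond order, and C1-C9 has made 27% of its change in bond order. On average the two breaking bonds stand at 51% of their change in bond order, with a synchronicity of 0.53 at the transition state. As for the course of the change, along the path the bonds change in one stage. The blind forecast that the transition state would be central holds: the saddle point is central.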